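The step is `O=[c:3]1[o:6][n:9][c:1](-[c:8]2ccc(C3OCCO3)o2)[o:7]1>>O=[C:3]=[O:6].c1c[c:8]([N:9]=[C:1]=[O:7])oc1C1OCCO1`. On the left stands a five-membered ring with one carbonyl group in it. A furan ring is attached to that ring, and the furan carries a dioxolane ring at its other carbon next to the furan oxygen.

C3 bears the carbonyl oxygen and is bonded to O6 and O7. N9 is bonded to O6 and to C1, and C1 bears O7 and the furan carbon C8.

Reading across the arrow, C8-N9 forms, and C8-C1, N9-O6 and C3-O7 break. C1-O7 rises to a double bond, and O6-C3 rises to a double bond in the carbon dioxide that leaves. The step drawn here, read from left to right, is a loss of carbon dioxide from a dioxazolone to an isocyanate (the Lossen type).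

How high is the saddle point between these two sides? Unless something else is named, barriers are counted from the reactant at its lowest located minimum and given in electronic energy, in the gas phase, at ωB97M-V/def2-TZVP//B3LYP-D3(BJ)/def2-SVP. The calculation gives the step a barrier of 43.7 kcal/mol at ωB97M-V/def2-TZVP//B3LYP-D3(BJ)/def2-SVP in the gas phase, in electronic energy, above the reactant at its lowest located minimum.

What becomes of that height once the vibrations enter the energy? With zero-point energy the step shows a barrier of 40.8 kcal/mol at ωB97M-V/def2-TZVP//B3LYP-D3(BJ)/def2-SVP in the gas phase, in electronic energy with zero-point energy, above the reactant at its lowest located minimum. Enthalpy comes next, with a barrier of 41.3 kcal/mol at ωB97M-V/def2-TZVP//B3LYP-D3(BJ)/def2-SVP in the gas phase, in enthalpy, above the reactant at its lowest located minimum. In free energy the computed step has a barrier of 40.0 kcal/mol at ωB97M-V/def2-TZVP//B3LYP-D3(BJ)/def2-SVP in the gas phase, in free energy (harmonic, 1 atm), above the reactant at its lowest located minimum.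

How are the soft vibrations handled? The treatment of low modes after Grimme gives each vibration an entropy between that of a harmonic oscillator and that of a free rotor, closer to the rotor the softer the vibration, and it keeps zero-point energy and enthalpy harmonic. Under this treatment the step has a barrier of 40.1 kcal/mol at ωB97M-V/def2-TZVP//B3LYP-D3(BJ)/def2-SVP in the gas phase, in free energy (low modes after Grimme, 1 atm), above the reactant at its lowest located minimum.

What does the standard state do to these free energies? The harmonic treatment now comes to a barrier of 40.0 kcal/mol at ωB97M-V/def2-TZVP//B3LYP-D3(BJ)/def2-SVP in the gas phase, in free energy (harmonic, 1 M), above the reactant at its lowest located minimum. The treatment of low modes comes to a barrier of 40.1 kcal/mol at ωB97M-V/def2-TZVP//B3LYP-D3(BJ)/def2-SVP in the gas phase, in free energy (low modes after Grimme, 1 M), above the reactant at its lowest located minimum.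

From where is all this counted? The left side of the step is one molecule, and its lowest minimum is the zero of every figure so far. The minimum at the reactant end of the path serves as a starting point of its own, and from it the step has a barrier of 43.2 kcal/mol at ωB97M-V/def2-TZVP//B3LYP-D3(BJ)/def2-SVP in the gas phase, in electronic energy, above the minimum at the reactant end of the path.

Where does the step lead? The path closes on a -43.3 kcal/mol reaction energy at ωB97M-V/def2-TZVP//B3LYP-D3(BJ)/def2-SVP in the gas phase, in electronic energy, between the minima at the two ends of the path. The calculation also records a -48.3 kcal/mol reaction energy at B3LYP-D3(BJ)/def2-SVP in the gas phase, in electronic energy, between the minima at the two ends of the path.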